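Start with the groups you can read off this drawing: `CCC[C:9]1([N+:8](C)(C)[O-:1])CC[CH2:2]1>>CCC[C:9]1=[CH:2]CC1.C[N:8](C)[OH:1]`. As drawn, from left to right, this step is a Cope elimination. What sits on C9? Four bonds leave it: one to the propyl chain, one to N8 and two into the ring, one of these to C2. The ring of the reactant has four carbons. N8 carries a formal plus charge, two methyl groups and O1, and O1 carries the formal minus charge, so the reactant is an amine oxide. And next door to C9? C2 is a ring methylene, and H2 is one of its two hydrogens. Trace the chain of atoms: O1 is bonded to N8, N8 to C9, C9 to C2, and C2 to H2. Which bonds change? H2-O1 forms, H2-C2 breaks, C9-N8 breaks, and C2-C9 rises to a double bond. What do you get? You get `CCC[C:9]1=[CH:2]CC1`, a cyclobutene in which C2 bears one hydrogen and C9 bears no nitrogen, and `C[N:8](C)[OH:1]`, a neutral hydroxylamine with the former H2 on O1. Counted from the reactant at its lowest located minimum: electronic energies, gas phase, geometries from B3LYP-D3(BJ)/def2-SVP throughout. At B3LYP-D3(BJ)/def2-SVP this step's barrier is 22.4 kcal/mol, at B3LYP-D3(BJ)/def2-TZVP 24.7 kcal/mol: a move by +2.3 kcal/mol. Its class, 81 steps computed alike, has a median of +2.8 kcal/mol for that change, with eight of ten from +1.5 kcal/mol to +3.7 kcal/mol: this step lies inside that span. The B3LYP-D3(BJ)/def2-TZVP barrier of a next step computed alike is estimated from its B3LYP-D3(BJ)/def2-SVP barrier by adding the class's median, and 1.3 kcal/mol is the allowance: eight of ten or more of the counted steps lay inside. With no median added, this step's two barriers, 22.4 kcal/mol and 24.7 kcal/mol, are 2.3 kcal/mol apart; after the median is added the sum, 25.2 kcal/mol, stands 0.5 kcal/mol away, within the allowance. This step does not belong to the 81 steps counted. With the geometries unchanged, a better level, ωB97M-V/def2-TZVP, gives this step a barrier of 32.4 kcal/mol.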